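`C[N:7]=[C:3]=O.O[CH:9]=[CH2:8]`

How high is the barrier of this step in two kinds of calculation, and what do I allow for on a next step of its kind?

Begin with the drawing: a methyl group sits on N7 and an oxygen on C3, while a hydroxyl group sits on C9, next to the methylene end at C8: `C[N:7]=[C:3]=O.O[CH:9]=[CH2:8]>>C[N:7]1[C:3](=O)[CH:9](O)[CH2:8]1`. The class of this step gathers steps that start from two molecules, drawn from a public data set and recomputed alike, in each of which, as here, a carbon-carbon bond forms, a carbon-nitrogen bond forms, a carbon-carbon double bond becomes a single bond and a carbon-nitrogen double bond becomes a single bond. For the class it counts which bonds change and which of them share an atom, nothing else in the molecules; no member has more than 10 non-hydrogen atoms.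

The nitrogen partner is methyl isocyanate, in which C3 is the central carbon of a chain, doubly bonded to N7 and to its oxygen. The other molecule is vinyl alcohol, where C9 and C8 share a double bond, C9 carries one hydrogen and C8 carries two. Two bonds form between the molecules: C3-C9 joins the central carbon to the hydroxyl-bearing carbon, and N7-C8 joins the nitrogen to the methylene end. C9-C8 drops to a single bond, and N7-C3 drops to a single bond. At the saddle point the reacting atoms form a ring of four atoms. New in the product is a ring of four atoms, in which C3 is a carbonyl carbon, N7 an amide nitrogen carrying the methyl group, C9 a ring carbon carrying the hydroxyl group, and C8 a ring methylene.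

On geometries from B3LYP-D3(BJ)/def2-SVP throughout: electronic energies in the gas phase, with barriers from the separated molecules. This step's barrier reads 41.8 kcal/mol at B3LYP-D3(BJ)/def2-SVP and 42.8 kcal/mol at ωB97M-V/def2-TZVP, a move by +1.0 kcal/mol. Of its class 85 steps are computed alike: for them that move has a median of +2.7 kcal/mol, and eight of ten lie between +1.2 kcal/mol and +4.6 kcal/mol: this step lies under the lower end of that span. With the median of the class added, the barrier at B3LYP-D3(BJ)/def2-SVP met the one at ωB97M-V/def2-TZVP within 1.9 kcal/mol in eight of ten or more of the counted steps; the same sum and allowance serve for a next step computed alike. This step's own barriers, 41.8 kcal/mol at B3LYP-D3(BJ)/def2-SVP and 42.8 kcal/mol at ωB97M-V/def2-TZVP, differ by 1.0 kcal/mol; the class's median added gives a sum of 44.5 kcal/mol, 1.7 kcal/mol away: within the allowance; here the barrier at B3LYP-D3(BJ)/def2-SVP taken as it is lies nearer than the sum; that allowance is the span's longer side from the median: a step can lie beyond the end nearer the median and within the allowance. The 85 steps counted include this step.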